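Let us start with what stands on the board. The reactant `c1cc([C:5](/[CH:1]=[CH:2]\[CH:6]=[CH2:4])=[CH2:8])ccn1` is an open chain of six carbons, C8, C5, C1, C2, C6 and C4, with three double bonds drawn in it. Both chain ends, C8 and C4, are methylene groups. C5 carries the pyridyl ring, attached through the carbon opposite the nitrogen; C1, C2 and C6 carry only hydrogen. The middle double bond, C2-C1, is drawn cis, so the two ends lie on the same side of it.

In the product `c1cc([C:5]2=[CH:1][CH:2]=[CH:6][CH2:4][CH2:8]2)ccn1` the chain has become a six-membered carbocycle. One bond forms, C4-C8. C6-C2 rises to a double bond and C1-C5 rises to a double bond. C4-C6 drops to a single bond, C2-C1 drops to a single bond, and C5-C8 drops to a single bond. The pyridyl group stays on C5 throughout and is not touched by any of these changes.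

What does it cost to bring C4 and C8 into bonding distance, and how does that cost read from one level to another on the same set of optimised structures? Before any energy goes on the board we fix our convention: barriers are counted from the reactant at its lowest located minimum; unless something else is named they are given in electronic energy, in the gas phase, at B3LYP-D3(BJ)/def2-SVP.

For the ring closure itself we write down a barrier in electronic energy above the reactant at its lowest located minimum at B3LYP-D3(BJ)/def2-SVP in the gas phase that comes to 23.9 kcal/mol. On the product side we note a reaction energy in electronic energy between the separate, relaxed molecules of the two sides at B3LYP-D3(BJ)/def2-SVP in the gas phase that comes to -22.1 kcal/mol.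

Now the other levels, name by name, as single points. We take the two entries that share a functional name and differ in basis set: in electronic energy in the gas phase, the change from B3LYP-D3(BJ)/def2-SVP to M06-2X/6-311+G(d,p)//B3LYP-D3(BJ)/def2-SVP raises the barrier, counted from the reactant at its lowest located minimum, by 2.6 kcal/mol. Beside it, in electronic energy in the gas phase, the change from B3LYP-D3(BJ)/def2-SVP to M06-2X/def2-TZVP//B3LYP-D3(BJ)/def2-SVP raises the barrier, counted from the reactant at its lowest located minimum, by 2.9 kcal/mol. Then the next name: in electronic energy in the gas phase, the change from B3LYP-D3(BJ)/def2-SVP to PBE0-D3(BJ)/def2-TZVP//B3LYP-D3(BJ)/def2-SVP moves the barrier, counted from the reactant at its lowest located minimum, by 0.7 kcal/mol, which counts as about the same. Next on the board, in electronic energy in the gas phase, the change from B3LYP-D3(BJ)/def2-SVP to ωB97M-V/def2-TZVP//B3LYP-D3(BJ)/def2-SVP raises the barrier, counted from the reactant at its lowest located minimum, by 3.1 kcal/mol. And for its relative, in electronic energy in the gas phase, the change from B3LYP-D3(BJ)/def2-SVP to ωB97X-D/def2-SVP//B3LYP-D3(BJ)/def2-SVP raises the barrier, counted from the reactant at its lowest located minimum, by 2.2 kcal/mol.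

To have all barriers in one line for this saddle point: with the saddle point and the minima on both sides kept as optimised at B3LYP-D3(BJ)/def2-SVP, the barrier in electronic energy above the reactant at its lowest located minimum in the gas phase comes to 23.9 kcal/mol at B3LYP-D3(BJ)/def2-SVP, 26.5 kcal/mol at M06-2X/6-311+G(d,p), 26.8 kcal/mol at M06-2X/def2-TZVP, 23.2 kcal/mol at PBE0-D3(BJ)/def2-TZVP, 27.0 kcal/mol at ωB97M-V/def2-TZVP and 26.1 kcal/mol at ωB97X-D/def2-SVP.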